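Which bonds are made and lost in this step, and between which named atoms? Read off the drawing, `[CH3:4][OH:7].C/[N:2]=[CH:1]/c1ccncc1>>[CH2:4]=[O:7].C[NH:2][CH2:1]c1ccncc1` puts a hydroxyl group on C4 and, at the imine, a methyl group on N2 and a pyridine ring on C1. The step drawn here, read from left to right, is an uncatalysed transfer of two hydrogens from an alcohol to an imine. On the left, `[CH3:4][OH:7]` is methanol: C4 bears three hydrogens, H4 among them, and O7, which bears H7. Its partner `C/[N:2]=[CH:1]/c1ccncc1` is an imine whose C1 bears one hydrogen and is double-bonded to N2. The pyridine ring is joined to C1 through the ring carbon opposite the ring nitrogen. On the right, `[CH2:4]=[O:7]` is formaldehyde, with C4 bearing two hydrogens and a double bond to O7. The other product, `C[NH:2][CH2:1]c1ccncc1`, is an amine in which N2 carries the methyl group, the former H7 and C1, and C1 carries two hydrogens and the ring. H4 passes from C4 to C1: H4-C4 breaks and H4-C1 forms. H7 passes from O7 to N2: O7-H7 breaks and H7-N2 forms. C4-O7 rises to a double bond, and C1-N2 drops to a single bond. The comparison is of electronic energies in the gas phase; reaction energies are differences between the separate, relaxed molecules of the two sides; both levels are run on one set of geometries, from B3LYP-D3(BJ)/def2-SVP. This step's reaction energy is 1.8 kcal/mol at B3LYP-D3(BJ)/def2-SVP and 2.1 kcal/mol at ωB97M-V/def2-TZVP: the reaction energy shifts by +0.3 kcal/mol. Among the 168 steps counted for this class, the same change of level shifts the reaction energy by +1.7 kcal/mol in the median, by +0.2 kcal/mol to +2.8 kcal/mol in eight of ten; this step, one of those counted, lies inside that span. As to a further step of the class, its reaction energy at B3LYP-D3(BJ)/def2-SVP plus 1.7 kcal/mol stands for the one at ωB97M-V/def2-TZVP, with a margin of 1.5 kcal/mol, that span's farthest reach from its median; the margin tells how well the one level can stand in for the other in this class, not how accurate either is. On this step: 1.8 kcal/mol plus 1.7 kcal/mol gives 3.5 kcal/mol; at ωB97M-V/def2-TZVP the calculation gives 2.1 kcal/mol, a gap of 1.4 kcal/mol, inside the margin.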